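`C/[N:5]=[CH:4]/[CH:7]=[CH:3]\[O:6][C:1](=O)c1ccco1`

N5-C1 and O6-C1 are the two bonds to settle in `C/[N:5]=[CH:4]/[CH:7]=[CH:3]\[O:6][C:1](=O)c1ccco1>>C[N:5](/[CH:4]=[CH:7]\[CH:3]=[O:6])[C:1](=O)c1ccco1`. The step drawn here, read from left to right, is a 1,5-shift of an acyl group from oxygen to nitrogen.

The left side is one open chain with a furan ring at its end. Reading along it: a methyl group on N5, an imine double bond from N5 to C4, a single bond from C4 to C7, a double bond between C7 and C3, and O6 on C3. C4, C7 and C3 each bear one hydrogen. Across the double bond between C7 and C3, the drawing has C4 and O6 cis. O6 is the single-bonded oxygen of an ester, and its other partner is C1, a carbonyl carbon bonded directly to the furan ring.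

The right side is a single molecule with an amide at one end of the chain and an aldehyde at the other. N5-C1 is the new bond, and O6-C1 is gone. N5 now has three carbon partners: the methyl carbon, C4 and C1. N5-C4 drops to a single bond. C4-C7 rises to a double bond, with N5 and C3 cis across it. C7-C3 drops to a single bond. C3-O6 rises to a double bond, and O6 is now the aldehyde oxygen on C3.

A reaction energy is the difference between the reactant and the product, each at its lowest located minimum; the energies are electronic, in the gas phase; the geometries come from B3LYP-D3(BJ)/def2-SVP and stay the same at both levels. This step's reaction energy is -7.5 kcal/mol at B3LYP-D3(BJ)/def2-SVP and -4.3 kcal/mol at ωB97M-V/def2-TZVP, a shift of +3.2 kcal/mol. In this class, with 156 steps counted, the median shift is +2.6 kcal/mol, with eight of ten between +0.7 kcal/mol and +3.4 kcal/mol; this step is among those counted and lies inside that span. On a further step of the class, add 2.6 kcal/mol to its reaction energy at B3LYP-D3(BJ)/def2-SVP to estimate the one at ωB97M-V/def2-TZVP, give or take 1.9 kcal/mol, as far as that span reaches from the median; that margin is on the change of level alone. Applied to this step, the rule turns -7.5 kcal/mol into -4.9 kcal/mol (plus 2.6 kcal/mol), against -4.3 kcal/mol at ωB97M-V/def2-TZVP, 0.6 kcal/mol away, inside the margin.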